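The furan `CO[c:1]1[cH:6][cH:3][cH:8]o1` carries its methoxy group on C1, a ring carbon bonded to the ring oxygen, and C8 stands on the other side of that oxygen. The aldehyde `[O:7]=[CH:2]Cc1ccoc1` has its carbonyl in C2 and O7, and C2 carries a methylene with the 3-furyl ring on it. The step as drawn is `CO[c:1]1o[cH:8][cH:3][cH:6]1.c1cc(C[CH:2]=[O:7])co1>>CO[C@@:1]12O[C@@H:8]([CH:3]=[CH:6]1)[O:7][C@@H:2]2Cc1ccoc1`. C1-C2 forms and C8-O7 forms, and the methoxy group sits right on an atom that gains a bond.

The second member swaps the aldehyde for `[O:7]=[CH:2]Cc1cccc(Cl)c1`, and the methoxyfuran stays as it was. The one change is 3-chlorophenyl for 3-furyl on that methylene, one carbon away from C2.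

The forecaster reasoned that the effect would be weakened by passing through one saturated carbon. It argued that the chlorine would withdraw electrons and that a phenyl ring would be a weaker donor than a furan ring. That should leave the carbonyl of the chlorinated aldehyde somewhat more electrophilic. The forecaster argued that a larger, more polarizable ring would also be rewarded for its contact with the diene in the gas phase. The forecaster expected the 3-chlorophenyl member to have the lower barrier and also guessed the size of the gap.

The level is ωB97M-V/def2-TZVP//B3LYP-D3(BJ)/def2-SVP in the gas phase, the energies are given in electronic energy and a barrier is counted from the separated molecules, unless something else is named. Concerning the direction, the blind forecast that the 3-chlorophenyl member would have the lower barrier holds: the barrier in electronic energy above the separated molecules at ωB97M-V/def2-TZVP//B3LYP-D3(BJ)/def2-SVP in the gas phase for the 3-furyl member, 24.9 kcal/mol, is higher than that for the 3-chlorophenyl member, 23.2 kcal/mol. For the size of the gap, the blind forecast of 1.2 kcal/mol for the gap by which the 3-chlorophenyl member would lie below the other, both barriers taken in electronic energy above the separated molecules at ωB97M-V/def2-TZVP//B3LYP-D3(BJ)/def2-SVP in the gas phase, came out 0.5 kcal/mol too small, which counts as a hit. From one member to the other, the barrier in electronic energy above the separated molecules at ωB97M-V/def2-TZVP//B3LYP-D3(BJ)/def2-SVP in the gas phase of the 3-chlorophenyl member lies 1.7 kcal/mol below that of the 3-furyl member.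

Now to the two transition states. The charges are IAO charges and the bond orders are of Wiberg's kind, in the IAO basis, at B3LYP-D3(BJ)/def2-SVP. The varied group stands next to C2. The bond to ask about next is C1-C2, and beside it C8-O7. C1-C2 is further along than C8-O7 at the transition state of the 3-furyl member, and C1-C2 is further along than C8-O7 at the transition state of the 3-chlorophenyl member. Along the path, the transition state is central in both members. Across the reacting atoms, the two members are about the same in the mean share of their change in bond order that the two forming bonds have made, the charge on C1, the charge on C8, the charge on C2, the charge on O7 and the synchronicity, all at the transition state.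

For where the step ends, the reaction energy in electronic energy between the separate, relaxed molecules of the two sides at ωB97M-V/def2-TZVP//B3LYP-D3(BJ)/def2-SVP in the gas phase for the 3-chlorophenyl member, -3.4 kcal/mol, is lower than that for the 3-furyl member, -2.3 kcal/mol. In a second pair of computed barriers, the barrier in electronic energy above the separated molecules at B3LYP-D3(BJ)/def2-SVP in the gas phase for the 3-chlorophenyl member, 19.6 kcal/mol, is lower than that for the 3-furyl member, 22.4 kcal/mol.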